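Notes to self, on where one saddle point sits along its path.

Start at the reactant end of the path, where nothing has moved and the molecule is still `CC1=CC=C(c2ccc(Cl)cc2)CS(=O)(=O)C1`. With labels, the whole reaction is `C[C:2]1=[CH:1][CH:9]=[C:5](c2ccc(Cl)cc2)[CH2:8][S:7](=O)(=O)[CH2:10]1>>C[C:2](/[CH:1]=[CH:9]\[C:5](c1ccc(Cl)cc1)=[CH2:8])=[CH2:10].O=[S:7]=O`.

The step drawn here, read from left to right, is a cheletropic loss of sulfur dioxide from a 2,7-dihydrothiepine 1,1-dioxide to a hexa-1,3,5-triene whose middle double bond is cis along the chain.

Walk round the reactant from sulfur. The ring runs S7, C8, C5, C9, C1, C2, C10 and back to S7: seven ring atoms. S7 carries two oxo oxygens and has two ring carbons as neighbours, C8 and C10. Each of those two carbons is a methylene with two hydrogens. The double bonds as drawn are C5-C9 and C1-C2, with the single bond C9-C1 between them. C9 and C1 carry one hydrogen each.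

Now the substituents, which sit next to the reacting carbons and not on them. C5, the ring neighbour of C8, carries a phenyl ring with a chlorine para to the point of attachment. C2, the ring neighbour of C10, carries a methyl group. So the two methylene carbons are the same kind of atom as drawn, but their surroundings differ: an aryl-bearing carbon on one side of sulfur, a methyl-bearing carbon on the other.

What has to change? Two bonds break, C8-S7 and C10-S7, and that is the whole list of drawn bonds lost outright. S7 begins with four neighbours, two carbons and two oxygens, and leaves with its two oxygens as `O=S=O`. No pair of atoms that was unbonded in the reactant becomes bonded. All the remaining change lies in the six-carbon chain, whose carbons keep their carbon neighbours. C8-C5 rises to a double bond. C2-C10 rises to a double bond. C9-C1 rises to a double bond. C5-C9 drops to a single bond, and C1-C2 drops to a single bond.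

The ring is now an open chain, `[CH2:10]=[C:2](C)/[CH:1]=[CH:9]\[C:5](=[CH2:8])c1ccc(Cl)cc1`, with three double bonds in a row along C8, C5, C9, C1, C2, C10. C8 and C10 have become its two methylene ends. The aryl group stays on C5 and the methyl group stays on C2.

So, at the saddle point, how far have the two carbon-sulfur bonds come, and where does this step stand among its like?

A bond's progress is the share made of its change in Wiberg bond order from end to end of the path; the energies, electronic, in the gas phase, at B3LYP-D3(BJ)/def2-SVP, count from the minimum at the reactant end of the path. 23.2 kcal/mol up to the saddle point, +15.2 kcal/mol from end to end of the path. The saddle point in numbers: C8-S7 2.18 Å (bond order 0.40) and C10-S7 2.55 Å (bond order 0.18). At the saddle point the two breaking bonds have come 63% of their way on the mean; its class, 106 steps computed alike, has a median of 64%, with eight of ten from 59% to 67%: this step lies inside that span. Up to a reaction energy of +12.3 kcal/mol, their median, these steps make up the less uphill half, with saddle points at a median of 63%; the other half at 65%: 2 points apart, the less uphill half the less far along, but step by step the tie is weak (a correlation of +0.47 between reaction energy and progress; under +0.50): in this class the two halves do not part clearly; this step is of the more uphill half. From class to class: of the 167 classes computed alike, the third whose median reaction energies are the most downhill (-107.9 kcal/mol to -35.0 kcal/mol) has its classes' saddle points at a median of 26%, the middle third 39%, the third at the uphill end (-7.8 kcal/mol to +38.4 kcal/mol) 51%; this step's class, at +12.3 kcal/mol, is of the last third; for related steps textbooks know this direction, the more downhill the earlier the saddle point, as the Hammond postulate. A next step of this step's class has 5 points to allow for around the class's median: eight of ten or more of its steps keep within that. On the same geometries the more reliable ωB97M-V/def2-TZVP gives this step a barrier of 39.7 kcal/mol and a reaction energy of +23.7 kcal/mol. At ωB97M-V/def2-TZVP the median reaction energy for this step's class would be about +22 kcal/mol in place of +12.3 kcal/mol.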